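Question: for the addition of `CC(=O)C#[N+][O-]` to `C=COC(C)=O`, how high is the barrier, how long are the two new bonds at the saddle point, and where on the path does that saddle point lie?

The forecaster could see the two drawn reactants, the drawn product, and the list of bonds that change; it saw no energy, no length and no bond order from the calculation. The reaction as drawn is `CC(=O)[C:3]#[N+:6][O-:2].CC(=O)O[CH:7]=[CH2:1]>>CC(=O)O[C@@H:7]1[O:2][N:6]=[C:3](C(C)=O)[CH2:1]1`. To fix the names, partner A is `CC(=O)[C:3]#[N+:6][O-:2]`, which bears O2, C3 and N6, and partner B is `[CH2:1]=[CH:7]OC(C)=O`, which bears C1 and C7. Anyone can read the following off the drawings. C3 carries an acetyl group and is joined to N6, which is joined to O2. C7 carries the acetoxy group, and C1 is the methylene end of the double bond. C3-C1 forms and O2-C7 forms, so a ring closes, and the product ring holds five atoms: C1, C3, N6, O2 and C7.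

The forecaster reasoned that the acetyl group would pull electron density away from C3. It reasoned that the acetoxy oxygen would push density into the double bond, so that C1 should be the carbon that reaches for C3. On the lengths, the forecaster expected C3-C1 to be the closer contact at the saddle point, and it expected O2-C7 to stay further apart with the ring still open. On the barrier, the forecaster argued that additions of this kind should be easy. It thought that the pairing of the two substituents should ease this one further, and that leaving the complex of the two partners would add something back. The forecaster pictured both new bonds as long and the chain from C3 to O2 as still close to linear, so it expected a saddle point near the reactant side of the path.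

Now the calculation, geometry to begin with. The optimised saddle point, where the reacting atoms form a ring of five, shows C3-C1 measuring 2.18 Å at the transition state. The forecast of 2.15 Å for C3-C1 was 0.03 Å too short, which counts as a hit. The other contact appears there as O2-C7 measuring 2.41 Å. For this oxygen-carbon distance, the forecast of 2.40 Å for O2-C7 was 0.01 Å too short, which counts as a hit.

Next the height of the climb, which needs a convention: what follows is electronic energy at ωB97M-V/def2-TZVP on geometries from B3LYP-D3(BJ)/def2-SVP in the gas phase wherever nothing else is named, with each barrier counted from the complex of the two partners. The computed path from the complex to the saddle point has a barrier of 17.4 kcal/mol in electronic energy above the complex of the two partners at ωB97M-V/def2-TZVP//B3LYP-D3(BJ)/def2-SVP in the gas phase. On that energy, the blind forecast of 11.0 kcal/mol for the barrier in electronic energy above the complex of the two partners at ωB97M-V/def2-TZVP//B3LYP-D3(BJ)/def2-SVP in the gas phase was 6.4 kcal/mol too low.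

The remaining question is where the saddle point lies, and this is asked of the bond orders; by bond order is meant the Wiberg bond order in the IAO basis, by charge the IAO charge, at B3LYP-D3(BJ)/def2-SVP. In the calculation, C3-C1 has covered 31% of the way to its product bond order at the transition state, and O2-C7 has covered 19% of the way to its product bond order. As a single figure for both, the two forming bonds have made 25% of their change in bond order on average. Concerning the position on the path, the blind forecast that the transition state would be early holds: the saddle point is early.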